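`c1cc(/[N:8]=[CH:1]/[C:4]2=[C:2]([CH3:9])CCCC2)co1>>c1cc([NH:8]/[CH:1]=[C:4]2/CCCC[C:2]2=[CH2:9])co1`

`C/[N:8]=[CH:1]/[C:4]1=[C:2]([CH3:9])CCCC1>>C[NH:8]/[CH:1]=[C:4]1/CCCC[C:2]1=[CH2:9]`

The pair shown is made of two reactions of a single class: each time, from left to right as drawn, a [1,5] sigmatropic shift of hydrogen from a methyl group, cis to the imine carbon and facing the lone pair of nitrogen, to the nitrogen of a 1-azadiene, giving a dienamine.

The one swap between the two drawings is the group on N8: a 3-furyl ring in the 3-furyl member, a methyl group in the methyl member. On each left-hand side stands an imine attached to a cyclohexene ring. Its imine carbon C1 is bonded to ring carbon C4, and the neighbouring ring carbon C2 carries the methyl carbon C9, which holds H9. On each right-hand side stands a dienamine built on a cyclohexane ring, with a methylene end at C9 and H9 on nitrogen. For both members the bond changes read the same. The H9-N8 bond forms and the H9-C9 bond breaks. C9-C2 rises to a double bond and C4-C1 rises to a double bond. C2-C4 drops to a single bond and C1-N8 drops to a single bond. The swapped group stands directly on N8 on both sides of the arrow, and N8 is an atom whose bonds change. In the 3-furyl member a ring carbon of the furan is the atom bonded to N8, and the rest of that ring stands beyond it. In the methyl member the single carbon of the group is bonded to N8, and this carbon is a different one from C9.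

Lower means more negative or less positive, and a lower member is named only where the two differ by more than 1.0 kcal/mol; either member's reaction energy is a difference between the reactant and the product, each at its lowest located minimum: right-hand side less left-hand side; neither the kind of energy nor the level changes: each number is an electronic reaction energy at B3LYP-D3(BJ)/def2-SVP; structures are not part of the comparison: reactants and products are the gas-phase ones in both media.

In the gas phase, 4.2 kcal/mol is computed as the reaction energy of the 3-furyl member, 6.2 kcal/mol as that of the methyl member; the two differ by 2.0 kcal/mol, with the 3-furyl member the lower.

In a conductor-like polarizable continuum model of acetonitrile the reaction energy of the 3-furyl member is 3.5 kcal/mol and that of the methyl member 6.5 kcal/mol: a difference of 3.0 kcal/mol, and the 3-furyl member lies lower.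

The methyl member's reaction energy less the 3-furyl member's equals the energy of an exchange on paper, in which the methyl member's reaction runs forwards and the 3-furyl member's backwards.

The shifts from the gas phase to the conductor-like model of acetonitrile are -0.7 kcal/mol (the 3-furyl member) and +0.3 kcal/mol (the methyl member); the difference was +2.0 kcal/mol and becomes +3.0 kcal/mol: a change of 1.0 kcal/mol.

The count for this class covers 146 pairs built from 120 reactions: a reaction energy shifts by 0.7 kcal/mol in the median, a difference by 0.9 kcal/mol (sizes only); eight in ten differences change by 1.9 kcal/mol at most; a lower member is named in the gas phase in 95 pairs; in the conductor-like model of acetonitrile that member stays lower in 87, gives way in none, and the call is too close in 8; this pair was itself counted for the class.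

On a further pair from this class, estimate the difference in the conductor-like model of acetonitrile by the one in the gas phase; eight times out of ten the two lie within 1.9 kcal/mol; in 87 of the 95 ranked pairs the lower member stays the same; in this class one reaction energy alone shifts no more than a difference changes: 0.7 kcal/mol against 0.9 kcal/mol in the median; agreement between the two settings is counted; the accuracy of the continuum model is a separate matter.

Carried over unchanged, this pair's difference would be off by 1.0 kcal/mol, within the 1.9 kcal/mol allowed; the ranking is the same both times: the 3-furyl member lies lower in the gas phase and in the conductor-like model of acetonitrile.

How often such an estimate holds was counted on some computed cases of the class; for further cases it may hold less often.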